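A: Here is the step as drawn: `o1c([CH:2](c2ccc(cc2)F)c2ccc(o2)C)ccc1C.c1cccc2C([N:3]([O:7])C(=O)c12)=O>>c1cc(oc1[C:2](c1ccc(o1)C)c1ccc(cc1)F)C.[N:3]1([OH:7])C(=O)c2c(C1=O)cccc2`. The forecaster was given the drawings, the bonds that change, the method and what was asked, but no number. The forecaster thought at once that the phthalimide oxyl would pull the single hydrogen H2 off C2.

B: And the class of the step?

A: In kind, the step is a hydrogen atom transfer to the phthalimide N-oxyl radical.

B: What did the forecaster make of C2?

A: It reasoned that a radical left on C2 could spread into all three rings. It thought the furan rings especially good at accepting spin, and it expected a very weak carbon-hydrogen bond.

B: And the oxygen side?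

A: The forecaster argued that the two acyl groups on N3 would destabilise the oxyl. It expected a fairly strong oxygen-hydrogen bond in the hydroxy imide.

B: What should help the barrier?

A: The forecaster pictured O7 drawing charge from the bis-furyl carbon, which should lower the barrier. Loss of the carbon-hydrogen stretching zero-point energy should lower it slightly as well.

B: And what should work against that?

A: Full delocalisation would need the rings to turn towards planarity, and the forecaster reasoned that this could only partly happen at the saddle point. The forecaster concluded with a single figure for the barrier.

B: And the lengths?

A: It expected an early transition state that should stay fairly symmetric. It expected C2-H2 to stretch only moderately, and it expected H2-O7 to stay a little longer than C2-H2.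

B: So, to the calculation. What are the terms?

A: For the energies, numbers mean gas-phase free energy (1 atm, 298 K, low modes treated after Grimme), counted from the complex of both partners. OrbMol v2 (a neural network potential) provided the structures and energies. The potential aims to copy ωB97M-V with def2-TZVPD. Electronic energies were corrected by a small network trained on related steps at the potential's target DFT level.

B: What does the step release or cost overall?

A: This step carries an energy of reaction of -15.4 kcal/mol, from start to end of the path, where the products stay together as one complex.

B: How high does the barrier lie?

A: The calculation returns a barrier of 11.1 kcal/mol. The blind forecast of 9.0 kcal/mol for the barrier was 2.1 kcal/mol too low. One conformer and arrangement of the partners was followed, and a lower one may exist.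

B: Now the structures. What of N3-O7?

A: Across the three structures the computed values are N3-O7 measuring 1.25 Å at the start of the path, N3-O7 measuring 1.31 Å at the saddle and N3-O7 measuring 1.36 Å in the path's last minimum.

B: And C2-H2, the bond that breaks?

A: The computed geometries have C2-H2 measuring 1.10 Å at the path's reactant end and C2-H2 measuring 1.24 Å in the transition state. The guess of 1.24 Å for C2-H2 proved right to the printed digit.

B: And H2-O7, the bond that forms?

A: The optimised structures have H2-O7 of length 0.98 Å at the end of the path and H2-O7 measuring 1.35 Å at the saddle point. The guess of 1.29 Å for H2-O7 proved 0.06 Å too short. Thermal terms were taken from the potential without the correction.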